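`COC(=O)[CH:9]=[N+:2]=[N-:1].C1CC[C:7](=[S:6])C1`

Trace the path that joins the two reactants of this step to its ring product, and state where its transition state lies and how high it stands.

The ring in which the bonds change holds five atoms: C9, N2, N1, C7 and S6. The reaction as drawn is `COC(=O)[CH:9]=[N+:2]=[N-:1].C1CC[C:7](=[S:6])C1>>COC(=O)[C@H:9]1[N:2]=[N:1][C:7]2(CCCC2)[S:6]1`. The step drawn here, read from left to right, is a 1,3-dipolar cycloaddition of a diazo compound to a thiocarbonyl group.

On the left, C9 carries a hydrogen and the ester group and is bonded to N2, and N2 is bonded to the terminal nitrogen N1. The diazo unit bears a formal positive charge on N2 and a formal negative charge on N1. In the second reactant, C7 is doubly bonded to S6 and stands in a carbon ring. On the right, S6 is bonded to C9 and N1 to C7, so two bonds form: C9-S6 and N1-C7. In the same step C9-N2 drops to a single bond, and S6-C7 drops to a single bond. N2-N1 is drawn double on both sides. The drawn product has no formal charges, C7 belongs to both of its rings, and C9 is a stereocentre.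

Everything from here on comes from the calculation: barriers are counted from the complex of the two partners; unless something else is named they are given in electronic energy, in the gas phase, at B3LYP-D3(BJ)/def2-SVP. Charges are IAO charges and bond orders are Wiberg bond orders in the IAO basis.

The atoms to look at are the two pairs that become bonded, C9 with S6 and N1 with C7. At 1% of the stretch of the path in which the bonds change the electronic energy at B3LYP-D3(BJ)/def2-SVP in the gas phase is 8.4 kcal/mol above the complex of the two partners, with C9-S6 at 2.83 Å (bond order 0.05), N1-C7 at 2.67 Å (0.05).

Where does the transition state lie? The transition state comes at 45% of the stretch of the path in which the bonds change. How far have the two forming bonds come at that point? The two forming bonds have made 36% of their change in bond order at the transition state, on average: by that measure (under 40% early, over 60% late) it is early; where it lies on the way, in per cent of the stretch, is another measure.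

How high does the transition state stand? The calculation gives a barrier in electronic energy above the complex of the two partners at B3LYP-D3(BJ)/def2-SVP in the gas phase that comes to 17.8 kcal/mol. Beside it stands a barrier in electronic energy above the complex of the two partners at ωB97M-V/def2-TZVP//B3LYP-D3(BJ)/def2-SVP in the gas phase that comes to 18.9 kcal/mol. Along the path the bonds change in one stage.

Past the barrier, the atoms to read are again C9 with S6 and N1 with C7. At 98% of the stretch of the path in which the bonds change the electronic energy at B3LYP-D3(BJ)/def2-SVP in the gas phase is 7.9 kcal/mol below the complex of the two partners, with C9-S6 at 1.93 Å (bond order 0.91), N1-C7 at 1.55 Å (0.93). The point at 98% of that stretch is not the path's end: its energy stands 3.6 kcal/mol above the minimum at the product end of the path. The step has a -11.5 kcal/mol reaction energy in electronic energy between the minima at the two ends of the path at B3LYP-D3(BJ)/def2-SVP in the gas phase. This step's reaction energy is better taken from ωB97M-V/def2-TZVP, which on the same geometries gives -19.5 kcal/mol.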